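What does this spiro lactone do when it splits, how far is the barrier of that step corrected, and what margin does that leave for a further step of its class? In `O=[C:3]1[O:7][CH2:1][C@@:6]12CO2>>C1O[C:6]1=[CH2:1].O=[C:3]=[O:7]`, C3 carries a carbonyl oxygen and the ester oxygen O7, C1 is a methylene carbon bearing two hydrogens and O7, and C6 carries the ring carbon and the ring oxygen of an epoxide.

The steps of one class all share one pattern of changing bonds between the same elements; in this step a carbon-carbon bond breaks, a carbon-oxygen bond breaks, a carbon-carbon single bond becomes a double bond and a carbon-oxygen single bond becomes a double bond; the members are steps that start from one molecule, taken from two public data sets and computed anew. The sorting looks at the changing bonds and at which of them share an atom, at nothing beyond in the molecule; the members hold up to 9 non-hydrogen atoms.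

The reactant `O=[C:3]1[O:7][CH2:1][C@@:6]12CO2` is a spiro compound. Its four-membered lactone ring is made of C3, O7, C1 and C6, and its second ring is a three-membered ring of two carbons and one oxygen. C6 is the one atom that the two rings share. Two bonds break: C3-C6 and O7-C1, which lie opposite each other in the four-membered ring. The other two bonds of that ring, C1-C6 and C3-O7, each rise to a double bond. At the saddle point the reacting atoms form a ring of four atoms. One molecule gives two. New in `[CH2:1]=[C:6]1CO1` is the double bond from C6 to the methylene end C1, outside the three-membered ring. New in `O=[C:3]=[O:7]`, carbon dioxide, is that C3 bears two double bonds to oxygen, one of them to O7.

In this class one molecule passes through the saddle point; level, geometries and harmonic frequencies: B3LYP-D3(BJ)/def2-SVP; an ideal gas, 298.15 K, 1 atm; barriers count from the minimum at the reactant end of the path. To the electronic barrier are added the changes in zero-point energy and thermal enthalpy and the entropy term, which is minus the temperature times the change in entropy. The electronic barrier of this step, 47.9 kcal/mol, becomes 44.2 kcal/mol in free energy: the correction amounts to -3.7 kcal/mol. A lone molecule gives up neither its translation nor much of its rotation on the way up, so the entropy term stays small: -0.9 kcal/mol. The class is counted over 90 steps: their median correction is -3.5 kcal/mol, and four in five of them fall between -4.6 kcal/mol and -2.7 kcal/mol; the step told here lies inside that range. The rule to carry over: electronic barrier less 3.5 kcal/mol gives the barrier in free energy, within 1.1 kcal/mol for at least four in five counted steps. Tried on this step: 47.9 kcal/mol with 3.5 kcal/mol taken off comes to 44.4 kcal/mol; the calculation gives 44.2 kcal/mol: 0.2 kcal/mol off, inside the margin.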